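Question: how high is the barrier of the step below, and what figure does that barrier take in each kind of energy that can be quoted for it?

In `C[C:2]1(C)[C:4](=O)[CH:5]=[C:7]1C1CC1>>C[C:2](C)=[C:7](C1CC1)[CH:5]=[C:4]=O`, one bond has to break, C4-C2, and none forms. The reactant carries a four-membered ring. On that ring C2 bears two methyl groups, C4 bears the carbonyl oxygen, C5 bears a hydrogen and C7 bears a cyclopropyl ring. With C4-C2 broken the ring is open, and the remaining bonds of the chain are redrawn: C4-C5 rises to a double bond, C5-C7 drops to a single bond, and C7-C2 rises to a double bond. C4 then ends up bound to oxygen and to C5 alone, by two double bonds, and the cyclopropyl ring is drawn alike on both sides. The step drawn here, read from left to right, is an electrocyclic ring opening of a cyclobutenone to a vinylketene.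

Three matters stay open. How high does the saddle point stand above the reactant? What happens to that figure as each thermal correction joins the electronic energy? And where does the path end relative to its start?

Unless something else is named, barriers are counted from the reactant at its lowest located minimum and given in electronic energy, in the gas phase, at ωB97M-V/def2-TZVP//B3LYP-D3(BJ)/def2-SVP. Taken that way, the step has a barrier that comes to 31.2 kcal/mol above the reactant at its lowest located minimum, in electronic energy at ωB97M-V/def2-TZVP//B3LYP-D3(BJ)/def2-SVP in the gas phase. Zero-point energy is the next kind to consider, and with it the step has a barrier that comes to 29.4 kcal/mol above the reactant at its lowest located minimum, in electronic energy with zero-point energy at ωB97M-V/def2-TZVP//B3LYP-D3(BJ)/def2-SVP in the gas phase. Enthalpy comes after that, and the calculation arrives at a barrier that comes to 29.4 kcal/mol above the reactant at its lowest located minimum, in enthalpy at ωB97M-V/def2-TZVP//B3LYP-D3(BJ)/def2-SVP in the gas phase.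

The next quantity is the one that enters the rate of the step: the height of the saddle point once the thermal motion of the molecule at a stated temperature is counted in. In the harmonic treatment, the step has a barrier that comes to 29.1 kcal/mol above the reactant at its lowest located minimum, in free energy (harmonic, 1 atm) at ωB97M-V/def2-TZVP//B3LYP-D3(BJ)/def2-SVP in the gas phase. Read as a shift, at B3LYP-D3(BJ)/def2-SVP in the gas phase, free energy (harmonic, 1 atm) in place of electronic energy lowers the barrier, counted from the reactant at its lowest located minimum, by 2.1 kcal/mol. Grimme's treatment of the low modes comes next, giving a barrier that comes to 29.1 kcal/mol above the reactant at its lowest located minimum, in free energy (low modes after Grimme, 1 atm) at ωB97M-V/def2-TZVP//B3LYP-D3(BJ)/def2-SVP in the gas phase. With the standard state changed as well, the step has a barrier that comes to 29.1 kcal/mol above the reactant at its lowest located minimum, in free energy (low modes after Grimme, 1 M) at ωB97M-V/def2-TZVP//B3LYP-D3(BJ)/def2-SVP in the gas phase.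

That leaves the far end of the path. The path ends with a 2.9 kcal/mol reaction energy between the minima at the two ends of the path, in electronic energy at B3LYP-D3(BJ)/def2-SVP in the gas phase. The step shows a 4.8 kcal/mol reaction energy between the minima at the two ends of the path, in electronic energy at ωB97M-V/def2-TZVP//B3LYP-D3(BJ)/def2-SVP in the gas phase.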